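I start with what is drawn. `NC1[CH2:2][CH:3]1[OH:1]` is a three-membered carbon ring. C3 carries the hydroxyl group, made of O1 and H1. The neighbouring ring carbon carries the amino group. C2 is the ring methylene, and it is bonded to C3. The other molecule, `[H]/[N:8]=[CH:4]/C`, is an imine. C4 carries a methyl group and is doubly bonded to N8, and N8 carries a hydrogen.

Now the product, `C[CH:4]([NH2:8])[CH2:2]C(N)[CH:3]=[O:1]`. The three-membered ring is gone, so C2-C3 breaks. C4-C2 forms. H1 passes from oxygen to nitrogen, so O1-H1 breaks and N8-H1 forms. C3-O1 rises to a double bond. C4-N8 drops to a single bond. All of this belongs to one step, and at its saddle point the reacting atoms form a ring of six atoms.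

I fix the geometry next. The saddle point and the minima on both sides were optimised at B3LYP-D3(BJ)/def2-SVP. Every other level here is a single point on those geometries. Two questions are open. How high is this barrier? How far does the number differ from level to level?

The level is B3LYP-D3(BJ)/def2-SVP in the gas phase and the energies are given in electronic energy, unless something else is named; a barrier is counted from the separated molecules.

I take the shifts next, one level at a time. As computed, in electronic energy in the gas phase, the change from B3LYP-D3(BJ)/def2-SVP to B3LYP/def2-SVP//B3LYP-D3(BJ)/def2-SVP raises the barrier, counted from the separated molecules, by 6.1 kcal/mol.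

Then I take the remaining level. In the calculation, in electronic energy in the gas phase, the change from B3LYP-D3(BJ)/def2-SVP to ωB97M-V/def2-TZVP//B3LYP-D3(BJ)/def2-SVP raises the barrier, counted from the separated molecules, by 9.3 kcal/mol.

Now the heights, as the calculation has them: the barrier in electronic energy above the separated molecules in the gas phase, always with the saddle point and the minima on both sides as optimised at B3LYP-D3(BJ)/def2-SVP, comes to 26.3 kcal/mol at B3LYP-D3(BJ)/def2-SVP, 32.4 kcal/mol at B3LYP/def2-SVP and 35.6 kcal/mol at ωB97M-V/def2-TZVP.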